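Notes to self on the ring opening of `O=C1[O:6][C@H:1]2C[C@@H:4]12` to `O=C1[O+:6]=[C-:1]C[CH2:4]1`.

Start with what sits on the reacting atoms. C1 carries H1, the ring oxygen O6, a methylene carbon and C4. C4 is joined to C1, to the same methylene carbon and to the carbonyl carbon of the lactone. C1, C4 and the methylene make a three-membered ring. C1, C4, the carbonyl carbon and O6 make a four-membered ring. The two rings share the C1-C4 edge.

What has to happen: C1-C4 breaks, C1-H1 breaks, and C4-H1 forms. With the shared edge gone, what remains is one five-membered ring. In the product as drawn, C1 has no hydrogen, carries a formal negative charge, and is double bonded to O6, which carries the formal positive charge. The three reacting atoms C1, C4 and H1 form a three-membered ring at the transition state.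

Now the guesses from the structures alone. The forecaster reasoned that the shared bond of two small fused rings should be the weakest link and could lengthen cheaply. It expected this bond to stretch at the outset, with H1 leaving C1 only once C4 would have become electron deficient. The new bond of H1 to C4 was expected to come at the very end, so C1-H1 should change before C4-H1. The forecaster pictured a path with a stage of ring stretching and then a stage of hydrogen transfer. The forecaster judged that moving a hydrogen across a breaking bond to leave a divalent carbon should be costly, and that the product would be a high-energy species. From this it expected a transition state resembling the product.

Conventions, once: energies are given in electronic energy at B3LYP-D3(BJ)/def2-SVP in the gas phase, unless something else is named, and a barrier is counted from the minimum at the reactant end of the path. Also, by bond order is meant the Wiberg bond order in the IAO basis, by charge the IAO charge.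

Walking the path from the reactant end, the place to stop is the top, and the thing to look at there is where H1 stands between its two carbons and what is left of the shared edge. The calculation gives that at 47% of the stretch of the path in which the bonds change the electronic energy at B3LYP-D3(BJ)/def2-SVP in the gas phase is 57.6 kcal/mol above the minimum at the reactant end of the path, with C4-H1 at 1.30 Å (bond order 0.49), C1-H1 at 1.42 Å (0.41), C1-C4 at 1.85 Å (0.47). On the location of the top: the blind forecast that the transition state would be late does not hold: judged by how far the bond changes have come, the transition state is central.

Next, look at the product end of the stretch, again at H1 and at the distance across the former shared edge. The calculation gives that at 99% of the stretch of the path in which the bonds change the electronic energy at B3LYP-D3(BJ)/def2-SVP in the gas phase is 39.4 kcal/mol above the minimum at the reactant end of the path, with C4-H1 at 1.11 Å (bond order 0.89), C1-H1 at 2.13 Å (0.03), C1-C4 at 2.09 Å (0.11).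

Do the three bonds go in a sequence? For each one the calculation gives a midpoint: C1-C4 reaches half of its change at 46% of the stretch of the path in which the bonds change, C1-H1 reaches half of its change at 44% of that stretch, and C4-H1 reaches half of its change at 46% of that stretch. On the sequence of the two bonds to hydrogen: the blind forecast that C1-H1 would change before C4-H1 along the path stays open: the calculation does not settle it. On the number of stages: the forecast that the path would run in two stages does not hold: along the path the bonds change in one stage.

How high is the climb? The calculation gives a barrier of 57.6 kcal/mol in electronic energy above the minimum at the reactant end of the path at B3LYP-D3(BJ)/def2-SVP in the gas phase. On the same geometries the calculation gives a barrier of 56.7 kcal/mol in electronic energy above the minimum at the reactant end of the path at ωB97M-V/def2-TZVP//B3LYP-D3(BJ)/def2-SVP in the gas phase. On the height: the blind forecast of 45.0 kcal/mol for the barrier in electronic energy above the minimum at the reactant end of the path at B3LYP-D3(BJ)/def2-SVP in the gas phase came out 12.6 kcal/mol too low.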